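In the reactant `O=[C:8]1OC[C@:1]12[O:2][CH2:3]2` the carbon C1 is a spiro centre shared by two rings. One is the epoxide made of C1, O2 and the methylene carbon C3. The other is a four-membered lactone, in which C1 is bonded to the carbonyl carbon C8 and to a ring methylene group that carries the ester oxygen. C8 therefore sits next to the epoxide, joined to C1 and separated from C3 by that one atom. The product `O=[C:8]1OC[C-:1]=[O+:2][CH2:3]1` is a six-membered ring. In it C8 is attached to C3, and C3 is still bonded to O2. C1 keeps O2 and its methylene neighbour and is drawn with a negative formal charge, while O2 carries a positive one. Reading one structure against the other gives the changes: C8-C3 forms, C8-C1 breaks, C1-C3 breaks, and C1-O2 rises to a double bond. The acyl carbon thus moves from one epoxide carbon to the other while the carbon-carbon bond of the epoxide opens, and the two small rings merge into one ring that takes in C3 and O2. At the saddle point three of the four labelled atoms form a ring, and one of the changing bonds lies outside that ring. How high is the barrier for a step that gives up two carbon-carbon bonds and makes one? How far above the reactant does the charge-separated product lie? How far does each number depend on the level chosen for the energy? As a convention for the energies, what follows is electronic energy at B3LYP-D3(BJ)/def2-SVP in the gas phase wherever nothing else is named, with each barrier counted from the minimum at the reactant end of the path. The optimised structures of this step yield a barrier in electronic energy above the minimum at the reactant end of the path at B3LYP-D3(BJ)/def2-SVP in the gas phase that comes to 75.4 kcal/mol. The product side is described by a reaction energy of 23.1 kcal/mol in electronic energy between the minima at the two ends of the path at B3LYP-D3(BJ)/def2-SVP in the gas phase. The other levels enter as single points on these same optimised structures. As the next level in the series, the calculation finds a barrier in electronic energy above the minimum at the reactant end of the path at B3LYP/def2-SVP//B3LYP-D3(BJ)/def2-SVP in the gas phase that comes to 76.0 kcal/mol, together with a reaction energy of 23.9 kcal/mol in electronic energy between the minima at the two ends of the path at B3LYP/def2-SVP//B3LYP-D3(BJ)/def2-SVP in the gas phase. For the barrier, in electronic energy in the gas phase, the change from B3LYP-D3(BJ)/def2-SVP to B3LYP/def2-SVP//B3LYP-D3(BJ)/def2-SVP moves the barrier, counted from the minimum at the reactant end of the path, by 0.6 kcal/mol, which counts as about the same. Next in the series comes a barrier in electronic energy above the minimum at the reactant end of the path at M06-2X/def2-TZVP//B3LYP-D3(BJ)/def2-SVP in the gas phase that comes to 73.1 kcal/mol, and beside it stands a reaction energy of 26.3 kcal/mol in electronic energy between the minima at the two ends of the path at M06-2X/def2-TZVP//B3LYP-D3(BJ)/def2-SVP in the gas phase. Here in electronic energy in the gas phase, the change from B3LYP-D3(BJ)/def2-SVP to M06-2X/def2-TZVP//B3LYP-D3(BJ)/def2-SVP lowers the barrier, counted from the minimum at the reactant end of the path, by 2.2 kcal/mol. The remaining single points provide a barrier in electronic energy above the minimum at the reactant end of the path at ωB97M-V/def2-TZVP//B3LYP-D3(BJ)/def2-SVP in the gas phase that comes to 73.3 kcal/mol, and for the product a reaction energy of 24.9 kcal/mol in electronic energy between the minima at the two ends of the path at ωB97M-V/def2-TZVP//B3LYP-D3(BJ)/def2-SVP in the gas phase. For this level, in electronic energy in the gas phase, the change from B3LYP-D3(BJ)/def2-SVP to ωB97M-V/def2-TZVP//B3LYP-D3(BJ)/def2-SVP lowers the barrier, counted from the minimum at the reactant end of the path, by 2.1 kcal/mol.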